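The first reaction is drawn as `C[N-:9][N+:8]#[C:6]c1cccc(Cl)c1.c1csc([CH:3]=[O:4])c1>>C[N:9]1[N:8]=[C:6](c2cccc(Cl)c2)[O:4][C@H:3]1c1cccs1`. A methyl group sits on N9, a thiophene ring on C3, and a 3-chlorophenyl group on C6. N8 stands between C6 and N9, with a formal plus charge on N8 and a formal minus charge on N9. The second reaction uses the same aldehyde and starts from `C[N-:9][N+:8]#[C:6]COC`, where a methoxymethyl group has taken the place of the 3-chlorophenyl group on C6.

Two bonds form: C6-O4 and N9-C3. Five atoms, C6, N8, N9, C3 and O4, end up in a five-membered ring. O4-C3 drops to a single bond, and C6-N8, drawn as a triple bond, ends as a double bond. The group that varies stands directly on C6, an atom that gains a bond. What does this one change do to the barrier? What happens to the charge at C6? Does anything differ at the other new bond? Where does each reaction end?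

The barrier comes next. Here the level is ωB97M-V/def2-TZVP//B3LYP-D3(BJ)/def2-SVP in the gas phase, energies are told in electronic energy and a barrier is measured from the separated molecules, save where something else is named. In the calculation, from the methoxymethyl member to the 3-chlorophenyl member the barrier in electronic energy above the separated molecules at ωB97M-V/def2-TZVP//B3LYP-D3(BJ)/def2-SVP in the gas phase goes down by 1.1 kcal/mol, from 5.3 kcal/mol to 4.2 kcal/mol.

How far has each reaction come when it reaches its transition state? By bond order is meant the Wiberg bond order in the IAO basis, by charge the IAO charge, at B3LYP-D3(BJ)/def2-SVP. As for the position on the path, the transition state is early in both members.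

C6 carries the group that was changed. C6-O4 forms at this atom, and the question here is what charge the atom holds at the saddle point of each member. For the two structures, the charge on C6 at the transition state of the methoxymethyl member, 0.11 e, is more negative than that at the transition state of the 3-chlorophenyl member, 0.16 e.

Then comes N9-C3, at the other end of the chain C6, N8, N9. How far have the two new bonds come, how evenly do they change, and what charges sit on N9, O4 and C3? The two members are about the same in the mean share of their change in bond order that the two forming bonds have made, the charge on N9, the charge on O4, the charge on C3 and the synchronicity, all at the transition state.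

Each step ends in the five-membered ring, with C6-O4 and N9-C3 in place. How much energy separates each product from its starting molecules? Set side by side, the reaction energy in electronic energy between the separate, relaxed molecules of the two sides at ωB97M-V/def2-TZVP//B3LYP-D3(BJ)/def2-SVP in the gas phase for the methoxymethyl member, -55.2 kcal/mol, is higher than that for the 3-chlorophenyl member, -58.2 kcal/mol.

How do the two barriers read at the geometry's own level? There, the barrier in electronic energy above the separated molecules at B3LYP-D3(BJ)/def2-SVP in the gas phase for the 3-chlorophenyl member, 0.6 kcal/mol, is lower than that for the methoxymethyl member, 2.2 kcal/mol.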